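What is the barrier of the step `C/[C:6]([CH3:5])=[CH:2]/[N-:8][N+:10]#[C:4]c1ccco1>>C[C:6](=[CH2:5])/[CH:2]=[N:8]\[N:10]=[CH:4]\c1ccco1`, and which numbers can carry that name? The bond H5-C4 has to form and the bond H5-C5 has to break. Around them, as drawn, C5-C6 rises to a double bond, C2-N8 rises to a double bond, C6-C2 drops to a single bond and C4-N10 drops from a triple to a double bond. The formal charges on N8 and N10 in the reactant are gone in the product, and the five-membered ring on C4 is drawn alike on both sides.

The step drawn here, read from left to right, is a [1,6] shift of hydrogen from a methyl group, cis to the dipole on the far carbon of the vinyl group, to the nitrile carbon of an N-vinyl nitrile imine, giving an azine. This shift is one of two rival steps of this nitrile imine, and this calculation does not show it to beat the other, ring closure to a 4H-pyrazole.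

Three things are open. How high does the saddle point of this shift stand? How does that height change from one kind of energy to the next? From where is it counted?

For the answer, here the level is ωB97M-V/def2-TZVP//B3LYP-D3(BJ)/def2-SVP in the gas phase, energies are told in electronic energy and a barrier is measured from the reactant at its lowest located minimum, save where something else is named. The step carries a barrier of 27.3 kcal/mol above the reactant at its lowest located minimum, in electronic energy at ωB97M-V/def2-TZVP//B3LYP-D3(BJ)/def2-SVP in the gas phase. Zero-point energy is the next term to enter, and the calculation arrives at a barrier of 24.5 kcal/mol above the reactant at its lowest located minimum, in electronic energy with zero-point energy at ωB97M-V/def2-TZVP//B3LYP-D3(BJ)/def2-SVP in the gas phase. Enthalpy comes next, with a barrier of 23.8 kcal/mol above the reactant at its lowest located minimum, in enthalpy at ωB97M-V/def2-TZVP//B3LYP-D3(BJ)/def2-SVP in the gas phase. For free energy the step has a barrier of 25.9 kcal/mol above the reactant at its lowest located minimum, in free energy (harmonic, 1 atm) at ωB97M-V/def2-TZVP//B3LYP-D3(BJ)/def2-SVP in the gas phase. The other standard state gives a barrier of 25.9 kcal/mol above the reactant at its lowest located minimum, in free energy (harmonic, 1 M) at ωB97M-V/def2-TZVP//B3LYP-D3(BJ)/def2-SVP in the gas phase.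

The treatment of low modes after Grimme gives each vibration an entropy between that of a harmonic oscillator and that of a free rotor, closer to the rotor the softer the vibration, while zero-point energy and enthalpy stay harmonic. With that treatment in place, the step shows a barrier of 25.5 kcal/mol above the reactant at its lowest located minimum, in free energy (low modes after Grimme, 1 atm) at ωB97M-V/def2-TZVP//B3LYP-D3(BJ)/def2-SVP in the gas phase. At the other standard state it shows a barrier of 25.5 kcal/mol above the reactant at its lowest located minimum, in free energy (low modes after Grimme, 1 M) at ωB97M-V/def2-TZVP//B3LYP-D3(BJ)/def2-SVP in the gas phase.

From where does each of these counts begin? Every barrier so far starts from the reactant at its lowest located minimum. The minimum at the reactant end of the path is a starting point of its own. From there the step has a barrier of 22.3 kcal/mol above the minimum at the reactant end of the path, in electronic energy at ωB97M-V/def2-TZVP//B3LYP-D3(BJ)/def2-SVP in the gas phase.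

Where does the step lead? The step has a reaction energy that comes to -29.5 kcal/mol between the minima at the two ends of the path, in electronic energy at ωB97M-V/def2-TZVP//B3LYP-D3(BJ)/def2-SVP in the gas phase. It also has a reaction energy that comes to -23.6 kcal/mol between the minima at the two ends of the path, in electronic energy at B3LYP-D3(BJ)/def2-SVP in the gas phase.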